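`CCCCC[S@@H+:8][SiH2-:2]`

Two bonds are at stake in this step, Si2-H8 to be made and S8-H8 to be broken, and the drawing shows where they lie: `CCCCC[S@@H+:8][SiH2-:2]>>CCCCC[S:8][SiH3:2]`.

On the left, S8 carries the pentyl chain, H8 and Si2, with a formal plus charge on S8 and a formal minus charge on Si2. On the right, both formal charges are gone, the former H8 is bonded to Si2, and S8 keeps the pentyl chain and its link to Si2. The step drawn here, read from left to right, is a shift of a hydrogen from sulfur to silicon in the Lewis adduct of a silylene with a single thiol molecule, the second half of the insertion into the S-H bond, computed in the gas phase.

As someone who makes molecules and reads these numbers from the outside, I want to know what a quoted barrier depends on. The saddle point and the minima on both sides were optimised at B3LYP-D3(BJ)/def2-SVP, and every other level here is a single point on those structures. How high is the barrier for carrying H8 across? How far does that number differ from level to level? And what does the whole step come to at each level?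

Energies are given in electronic energy at B3LYP-D3(BJ)/def2-SVP in the gas phase and a barrier is counted from the reactant at its lowest located minimum, unless something else is named.

Start with the dispersion term, which is part of the level used for the structures: at B3LYP-D3(BJ)/def2-SVP, in electronic energy, the D3(BJ) dispersion term raises the barrier, counted from the reactant at its lowest located minimum, by 1.7 kcal/mol. Next comes a different functional on the same basis set: in electronic energy in the gas phase, the change from B3LYP-D3(BJ)/def2-SVP to ωB97X-D/def2-SVP//B3LYP-D3(BJ)/def2-SVP raises the barrier, counted from the reactant at its lowest located minimum, by 1.2 kcal/mol. That functional then goes onto the other basis set: in electronic energy in the gas phase, the change from B3LYP-D3(BJ)/def2-SVP to ωB97X-D/def2-TZVP//B3LYP-D3(BJ)/def2-SVP raises the barrier, counted from the reactant at its lowest located minimum, by 2.3 kcal/mol. Two further functionals use that basis set as well. For the first of them, in electronic energy in the gas phase, the change from B3LYP-D3(BJ)/def2-SVP to M06-2X/def2-TZVP//B3LYP-D3(BJ)/def2-SVP raises the barrier, counted from the reactant at its lowest located minimum, by 2.6 kcal/mol. For the second, in electronic energy in the gas phase, the change from B3LYP-D3(BJ)/def2-SVP to ωB97M-V/def2-TZVP//B3LYP-D3(BJ)/def2-SVP raises the barrier, counted from the reactant at its lowest located minimum, by 3.5 kcal/mol.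

Now the barriers themselves, in the same order. The level of the structures has a 16.4 kcal/mol barrier at B3LYP-D3(BJ)/def2-SVP in the gas phase, in electronic energy, above the reactant at its lowest located minimum. Its parent level, stripped of the dispersion term, has a 14.7 kcal/mol barrier at B3LYP/def2-SVP//B3LYP-D3(BJ)/def2-SVP in the gas phase, in electronic energy, above the reactant at its lowest located minimum. The next level in the round shows a 17.6 kcal/mol barrier at ωB97X-D/def2-SVP//B3LYP-D3(BJ)/def2-SVP in the gas phase, in electronic energy, above the reactant at its lowest located minimum. Its partner on the other basis set shows an 18.7 kcal/mol barrier at ωB97X-D/def2-TZVP//B3LYP-D3(BJ)/def2-SVP in the gas phase, in electronic energy, above the reactant at its lowest located minimum. Then comes a 19.0 kcal/mol barrier at M06-2X/def2-TZVP//B3LYP-D3(BJ)/def2-SVP in the gas phase, in electronic energy, above the reactant at its lowest located minimum. The round closes with a 19.9 kcal/mol barrier at ωB97M-V/def2-TZVP//B3LYP-D3(BJ)/def2-SVP in the gas phase, in electronic energy, above the reactant at its lowest located minimum.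

The step as a whole, from the charged adduct to the neutral product, gets the same reading. The level of the structures has a reaction energy of -42.5 kcal/mol at B3LYP-D3(BJ)/def2-SVP in the gas phase, in electronic energy, between the reactant and the product, each at its lowest located minimum. Its parent level has a reaction energy of -43.6 kcal/mol at B3LYP/def2-SVP//B3LYP-D3(BJ)/def2-SVP in the gas phase, in electronic energy, between the reactant and the product, each at its lowest located minimum. Next stands a reaction energy of -45.3 kcal/mol at ωB97X-D/def2-SVP//B3LYP-D3(BJ)/def2-SVP in the gas phase, in electronic energy, between the reactant and the product, each at its lowest located minimum. Its partner shows a reaction energy of -45.4 kcal/mol at ωB97X-D/def2-TZVP//B3LYP-D3(BJ)/def2-SVP in the gas phase, in electronic energy, between the reactant and the product, each at its lowest located minimum. Then comes a reaction energy of -44.3 kcal/mol at M06-2X/def2-TZVP//B3LYP-D3(BJ)/def2-SVP in the gas phase, in electronic energy, between the reactant and the product, each at its lowest located minimum. The last entry is a reaction energy of -43.8 kcal/mol at ωB97M-V/def2-TZVP//B3LYP-D3(BJ)/def2-SVP in the gas phase, in electronic energy, between the reactant and the product, each at its lowest located minimum.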